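`CC[O:4][C@@:7]1(COC(C)C)[N:6]=[N:3]1`

Drawing first: the carbon C7 carries an ethoxy group through O4 and an isopropoxymethyl group; one oxygen sits directly on C7, and the other is separated from it by the methylene carbon: `CC[O:4][C@@:7]1(COC(C)C)[N:6]=[N:3]1>>CC[O:4][C:7]COC(C)C.[N:6]#[N:3]`. As drawn, from left to right, this step is a loss of dinitrogen from a diazirine to a carbene. The reactant is a three-membered ring of C7, N6 and N3, with a double bond between N6 and N3. C7 has four neighbours: O4, the methylene carbon, N6 and N3. Neither nitrogen bears any group outside the ring; each has its ring bonds to C7 and to the other nitrogen. Two bonds break in this step, C7-N6 and C7-N3, and none forms as drawn. One molecule becomes two. In the carbene, C7 has two neighbours, O4 and the methylene carbon, and bears no hydrogen. N6 and N3 are now a free dinitrogen molecule with a triple bond between them. Geometries from B3LYP-D3(BJ)/def2-SVP; on them electronic energies in the gas phase, barriers from the reactant at its lowest located minimum. +2.6 kcal/mol: by so much this step's barrier moves from B3LYP-D3(BJ)/def2-SVP, 25.1 kcal/mol, to ωB97M-V/def2-TZVP, 27.7 kcal/mol. For that change the class's median is +1.5 kcal/mol over 57 steps computed alike; eight of ten lie between -0.2 kcal/mol and +2.7 kcal/mol; this step lies inside that span. The class's median move, +1.5 kcal/mol, is smaller than the allowance, so it is the allowance that counts; what carries over to a next step computed alike is the barrier at B3LYP-D3(BJ)/def2-SVP plus the class's median, with an allowance of 1.7 kcal/mol, as an estimate of the barrier at ωB97M-V/def2-TZVP: of the steps counted, eight of ten or more bear that out. This step's own two misses: 2.6 kcal/mol with nothing added, 1.1 kcal/mol with the median added (26.6 kcal/mol against 27.7 kcal/mol); the second is within the allowance. This step does not belong to the 57 steps counted.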